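In `C[O:4][C:6]1(C[N+](=O)[O-])[N:3]=[N:1]1`, carbon C6 carries a methoxy group through O4, and next to it stands a methylene carbon bearing a nitro group. The reaction as drawn is `C[O:4][C@@:6]1(C[N+](=O)[O-])[N:3]=[N:1]1>>C[O:4][C:6]C[N+](=O)[O-].[N:3]#[N:1]`. The step drawn here, read from left to right, is a loss of dinitrogen from a diazirine to a carbene.

The left side is one molecule, with C6, N3 and N1 closed into a ring of three atoms and a double bond between N3 and N1. The right side is two molecules. One is `C[O:4][C:6]C[N+](=O)[O-]`, where C6 has two bonds, one to O4 and one to the methylene carbon. The other is `[N:3]#[N:1]`, dinitrogen, built from N3 and N1. Two bonds break, C6-N3 and C6-N1. No new bond joins atoms that were apart. N3-N1 rises to a triple bond as drawn. The methylene carbon carries two hydrogens, and in its nitro group the nitrogen bears a formal plus charge and one oxygen a formal minus charge.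

The comparison is of electronic energies in the gas phase; reaction energies are differences between the separate, relaxed molecules of the two sides; only the level of the energy changes: the geometries are those of B3LYP-D3(BJ)/def2-SVP. This step's reaction energy is 3.7 kcal/mol at B3LYP-D3(BJ)/def2-SVP and -4.1 kcal/mol at B3LYP-D3(BJ)/def2-TZVP: the reaction energy shifts by -7.8 kcal/mol; the two levels give the reaction energy opposite signs. Among the 107 steps counted for this class, the median shift is -7.9 kcal/mol, with eight of ten between -8.5 kcal/mol and -7.2 kcal/mol; this step, one of those counted, lies inside that span. With a further step of this class in hand, the reaction energy at B3LYP-D3(BJ)/def2-TZVP is estimated as the one at B3LYP-D3(BJ)/def2-SVP less 7.9 kcal/mol, usually to within 0.7 kcal/mol, as far as that span reaches from the median; such a margin covers the move from one level to the other and says nothing of the error left at the second. For this step the rule yields 3.7 kcal/mol less 7.9 kcal/mol, that is -4.2 kcal/mol; the calculation at B3LYP-D3(BJ)/def2-TZVP has -4.1 kcal/mol; 0.1 kcal/mol apart, inside the margin.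

How often such an estimate holds was counted on some computed cases of the class; for further cases it may hold less often.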